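Where between open chain and ring does this cation pass its transition state? Take the reaction as drawn, and keep your eye on the labels: `CO/[C:2]([C:5](=[OH+])[CH:3]=[CH2:4])=[CH:1]\Cl>>CO[C:2]1=[C:5](O)[CH+:3][CH2:4][C@H:1]1Cl`. As drawn, from left to right, this step is a Nazarov cyclisation.

Start with the left side, as you would on the board. The charged oxygen sits on C5, and it carries a hydrogen. C5 has two arms. In one arm, C3 and C4 share a double bond, and C4 is a methylene end. In the other arm, C2 and C1 share a double bond; C2 bears the methoxy group, while C1 bears the chlorine and one hydrogen.

Now go to the right side. It is a five-membered ring. What has to happen to get there? C4-C1 forms, and it is the one new bond. C4-C3 drops to a single bond, and so do C2-C1 and the bond from C5 to oxygen. On the right, C3 holds the formal positive charge, and the ring double bond joins the carbons with the methoxy and hydroxyl groups.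

That leaves you with open questions. How long is the forming bond at the saddle point? How far have the other bonds moved? Do the two ends of the new bond change in charge?

A word on terms first: by bond order is meant the Wiberg bond order in the IAO basis, by charge the IAO charge, at B3LYP-D3(BJ)/def2-SVP. Take the forming bond. The calculation has C4-C1 at 2.29 Å at the transition state, and for comparison C4-C1 at 1.54 Å at the product end of the path. In the same structure you find C4-C1 with a bond order of 0.34 at the transition state, and C4-C1 stands at 31% of its change in bond order.

What about the two carbon-carbon bonds drawn double on the left? Here they appear as C4-C3 with a bond order of 1.46 and C2-C1 with a bond order of 1.29. C3-C5 is drawn single on both sides, so ask for its computed value as well. You get C3-C5 with a bond order of 1.37.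

And the charges at the two ends of the new bond? For the methylene end, the calculation places -0.16 e on C4 at the reactant end of the path and -0.17 e on C4 at the transition state. For the other end, it places -0.11 e on C1 at the reactant end of the path and -0.13 e on C1 at the transition state.

So back to the opening question: where does the saddle point lie? The transition state is early, and the path runs in one stage.

How high is the climb? Here barriers are counted from the reactant at its lowest located minimum; unless something else is named they are given in free energy (low modes after Grimme, 1 atm), in the gas phase, at ωB97M-V/def2-TZVP//B3LYP-D3(BJ)/def2-SVP. The climb comes out as a 17.0 kcal/mol barrier in free energy (low modes after Grimme, 1 atm) above the reactant at its lowest located minimum at ωB97M-V/def2-TZVP//B3LYP-D3(BJ)/def2-SVP in the gas phase. And where does the step end? The ring closes with a reaction energy in free energy (low modes after Grimme, 1 atm) between the separate, relaxed molecules of the two sides at ωB97M-V/def2-TZVP//B3LYP-D3(BJ)/def2-SVP in the gas phase that comes to -16.9 kcal/mol.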